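`C1CC([C@@H:4]2[O:3][O:6][O:8][CH2:7]2)C1`

What does this ozonide ring turn into when it comes apart? Start with what is drawn at the reacting atoms. C4 carries a cyclobutyl group and one hydrogen, and C7 next to it is a methylene carbon. The step reads `C1CC([C@@H:4]2[O:3][O:6][O:8][CH2:7]2)C1>>[O:8]=[CH2:7].C1CC(/[CH:4]=[O+:3]\[O-:6])C1`. As drawn, from left to right, this step is a cycloreversion of a primary ozonide to a carbonyl oxide and a carbonyl compound. On the left stands one molecule, the primary ozonide `C1CC([C@H:4]2[CH2:7][O:8][O:6][O:3]2)C1`, with a five-membered ring of three oxygens and two carbons. The ring runs through C4, O3, O6, O8 and C7. On the right stand two molecules, the carbonyl compound formaldehyde, `[CH2:7]=[O:8]`, and the carbonyl oxide `[O-:6]/[O+:3]=[CH:4]\C1CCC1`. Two bonds break, C4-C7 and O6-O8. C4-O3 rises to a double bond. O8-C7 rises to a double bond. C7 and O8 belong to the formaldehyde, while C4, O3 and O6 are the chain of the carbonyl oxide. In the carbonyl oxide, O3 bears a formal positive charge and O6 a formal negative charge. Both levels are run on one set of geometries, from B3LYP-D3(BJ)/def2-SVP; by reaction energy is meant the difference between the separate, relaxed molecules of the two sides; the energies are electronic, in the gas phase. This step's reaction energy reads 3.6 kcal/mol at B3LYP-D3(BJ)/def2-SVP and -1.6 kcal/mol at B3LYP-D3(BJ)/def2-TZVP: a shift of -5.2 kcal/mol; the two levels give the reaction energy opposite signs. For this class (31 counted steps), shifts run from -6.1 kcal/mol to -4.4 kcal/mol in eight cases of ten, with a median of -5.3 kcal/mol; among those counted, this step lies inside that span. As to a further step of the class, the class's rule gives its reaction energy at B3LYP-D3(BJ)/def2-TZVP as the one at B3LYP-D3(BJ)/def2-SVP less 5.3 kcal/mol; the margin is 0.9 kcal/mol, as far as that span reaches from the median; that margin is on the change of level alone. On this step: 3.6 kcal/mol less 5.3 kcal/mol gives -1.7 kcal/mol; the calculation at B3LYP-D3(BJ)/def2-TZVP has -1.6 kcal/mol; 0.1 kcal/mol apart, inside the margin. On the same geometries the more reliable ωB97M-V/def2-TZVP gives this step a reaction energy of +6.4 kcal/mol. In electronic energy the step is therefore uphill, not downhill.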